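In `C1CC1[N+:3]([CH-:1][CH:6]=[CH2:8])=[CH2:7]>>C1CC1[N:3]1[CH:1]=[CH:6][CH2:8][CH2:7]1`, nitrogen N3 carries three carbon substituents: a cyclopropyl group, the methylene carbon C7, joined to it by a double bond, and C1. N3 bears a formal positive charge. C1 bears one hydrogen, a formal negative charge and a vinyl group, whose inner carbon is C6 and whose terminal methylene carbon is C8. The reactant is an overall neutral molecule with opposite formal charges on two neighbouring atoms, and its reacting atoms form an open chain with a methylene carbon at each end. One new bond forms: C7-C8 joins these two ends and closes the ring. In the same step, N3-C7 drops to a single bond, C6-C8 drops to a single bond, and C1-C6 rises to a double bond. The product is a neutral molecule with a new five-membered ring containing one nitrogen atom. In that ring, C1 and C6 each bear one hydrogen, and C7 and C8 each bear two, with no formal charge left on N3 or C1. The numbers of 35 reactions of our own computing, each, as drawn, a 1,5-electrocyclisation of a C-vinyl azomethine ylide, stand together on a card (a summary in numbers, counted over reactions of one class) of this reaction's class; without exception they start from an azomethine ylide with a CH2 end, a vinyl group as the only group on its other carbon and a carbon group other than methyl on nitrogen. Energies are electronic energies at ωB97M-V/def2-TZVP//B3LYP-D3(BJ)/def2-SVP in the gas phase; a barrier counts from the minimum at the reactant end of the path. The card's median barrier is 8.1 kcal/mol, and eight of ten of its barriers lie between 7.6 kcal/mol and 9.4 kcal/mol. The card's test on itself: each member is left out in turn and given the median of the others; the mean absolute error is 0.8 kcal/mol, and 89% of the estimates lie within two kcal/mol. Estimated from the other members alone, this reaction's barrier is 8.1 kcal/mol. Computed, this reaction's barrier comes to 9.3 kcal/mol. Of the card's barriers eight in ten fill a range, and this one lies at its upper edge, within 0.1 kcal/mol of that end. Estimate and calculation lie 1.2 kcal/mol apart, the estimate too low; on the mean the card errs by 0.8 kcal/mol, so this miss is the larger. At the saddle point, C7-C8 spans 2.46 Å to 2.52 Å over the card's middle eight tenths, is estimated at 2.49 Å and calculated at 2.47 Å.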